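Let us put `[H]/N=C1/C[O:1][C@H:5](C)[O:3]1` on the board next to `[H]/N=C(/C[OH:1])[O+:3]=[C-:5]C` and start where the forecaster started. The forecaster pictured the hydrogen on the acetal carbon passing to the neighbouring ring oxygen while the ring opens. The forecaster thought that the carbon left behind would be divalent, an oxygen-substituted carbene. The forecaster reasoned that this step would be the reverse of a carbene inserting into an oxygen-hydrogen bond. Such an insertion was expected to run with almost no barrier of its own, so the forward climb should be the whole reaction energy and something on top. The forecaster judged that the methyl group and the remaining oxygen could help the emerging carbene without changing that picture. The product was expected to lie very high, so the forecaster guessed a barrier to go with it. From the same thought the forecaster inferred that the transition state should look like the product. It reasoned that the ring bond would already be long there and that the new bond to hydrogen would be on its way. The forecaster concluded that the transition state would be late.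

Now we read the drawings ourselves. C5 carries a methyl group, H5 and the two ring oxygens O1 and O3. In the product O1 holds the former H5 and has no link to C5. So O1-H5 forms, C5-H5 breaks and C5-O1 breaks, and the five-membered ring is gone. The three reacting atoms C5, H5 and O1 make a ring of three at the saddle point.

How is that triangle built? The ring starts with a C5-O1 distance of 1.40 Å at the reactant end of the path and a C5-H5 distance of 1.11 Å. At the saddle point the calculation gives lengths of 1.26 Å for O1-H5 and 1.27 Å for C5-H5 and 2.30 Å for C5-O1 at the transition state. The hydrogen sits between its two partners, and the calculation gives a single imaginary frequency of 1146i cm-1 for the motion across the top. Within that motion, O1-H5 makes up 65% of the stretching of the three forming and breaking bonds in the imaginary mode, and C5-O1 makes up 0% of the stretching of the three forming and breaking bonds in the imaginary mode.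

For how much bonding is left we need a convention: by bond order is meant the Wiberg bond order in the IAO basis, by charge the IAO charge, at B3LYP-D3(BJ)/def2-SVP. With that, the calculation finds that C5-O1 has made 67% of its change in bond order at the transition state, while O1-H5 has made 42% of its change in bond order. On the two bonds to hydrogen, C5-H5 and O1-H5 are about equally far along at the transition state. For the sequence of ring opening and hydrogen arrival, along the path C5-O1 changes before O1-H5. As an overall measure, on average the three forming and breaking bonds stand at 51% of their change in bond order at the transition state. The charges at the triangle come out as -0.58 e on O1 and 0.25 e on H5.

Then the energy, and again a convention before the number: what follows is electronic energy at ωB97M-V/def2-TZVP on geometries from B3LYP-D3(BJ)/def2-SVP in the gas phase wherever nothing else is named, with each barrier counted from the minimum at the reactant end of the path. The calculation gives a barrier of 76.6 kcal/mol in electronic energy above the minimum at the reactant end of the path at ωB97M-V/def2-TZVP//B3LYP-D3(BJ)/def2-SVP in the gas phase. For the whole step it gives a reaction energy of 62.3 kcal/mol in electronic energy between the minima at the two ends of the path at ωB97M-V/def2-TZVP//B3LYP-D3(BJ)/def2-SVP in the gas phase. At this level the barrier for the reverse insertion, counted from the minimum at the product end, is therefore higher than the forecaster's guess of almost none.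

We can now go down the list of guesses one at a time. On the height of the climb, the blind forecast of 72.0 kcal/mol for the barrier in electronic energy above the minimum at the reactant end of the path at ωB97M-V/def2-TZVP//B3LYP-D3(BJ)/def2-SVP in the gas phase came out 4.6 kcal/mol too low. On the new bond to hydrogen, the blind forecast of 1.32 Å for O1-H5 at the transition state came out 0.06 Å too long, which counts as a hit. On the ring bond, the forecast of 1.98 Å for C5-O1 came out 0.32 Å too short. On the place of the saddle point along the path, the blind forecast that the transition state would be late does not hold: the transition state is central.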